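Let us put on the board what the forecaster could see, and what stayed hidden. Visible were the reactant `O=[CH:3][O:9]N[C:6](=O)[NH2:5]` and the two products `O=[C:6]1N[O:9]1` and `O=[CH:3][NH2:5]`, the bonds that change, and the method. Hidden was every number of the calculation.

We read the drawing ourselves. The formyl carbon C3 hangs on O9, and O9 hangs on a nitrogen that is bonded to the carbonyl carbon C6. C6 also carries the amino nitrogen N5. In the step, N5-C3 forms and C6-O9 forms, while C3-O9 breaks and C6-N5 breaks. The four atoms C3, O9, C6 and N5 make up a ring of four in the transition state. One product is a ring of three atoms, made of C6, a nitrogen and O9.

Now the forecaster's line of thought. The forecaster reasoned that a four-centre exchange would force poor orbital overlap and would therefore be costly. It reasoned that the lone pair on the amino nitrogen would be tied up with the neighbouring carbonyl group, so that this nitrogen should be a reluctant nucleophile. The formyl carbon was thought to be only a moderate electrophile. The forecaster argued that closing the chain onto O9 would demand a tight angle at C6. From all this it expected a barrier above that of ordinary acyl transfers. The forecaster held that the small ring would make the step costly in energy, and it concluded that the transition state should look like the products. It expected the breaking bond to O9 to be stretched beyond its ester-like length, and it expected the forming bond to O9 to be close to its final value.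

We turn to the geometry that the calculation gives. At the saddle point we find 1.53 Å for N5-C3 and 1.70 Å for C6-O9 and 2.11 Å for C3-O9 and 1.60 Å for C6-N5 at the transition state. For reference, the path starts with a C3-O9 distance of 1.34 Å at the reactant end of the path, and it finishes with a C6-O9 distance of 1.31 Å at the product end of the path. So at the saddle point the forming C6-O9 bond lies further from its final value than the forecaster's line of thought suggested. The vibration that carries the system across is a single imaginary frequency of 334i cm-1.

How far has each bond come? A word on terms: by bond order is meant the Wiberg bond order in the IAO basis, by charge the IAO charge, at B3LYP-D3(BJ)/def2-SVP. For the two bonds to O9, C3-O9 has covered 80% of the way to its product bond order at the transition state, and C6-O9 has covered 42% of the way to its product bond order. For the two bonds to N5, N5-C3 has covered 67% of the way to its product bond order, and C6-N5 has covered 42% of the way to its product bond order. Over the whole set, on average the four forming and breaking bonds stand at 58% of their change in bond order.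

Next the energies, and here we fix our convention: the level is ωB97M-V/def2-TZVP//B3LYP-D3(BJ)/def2-SVP in the gas phase and the energies are given in electronic energy, unless something else is named; a barrier is counted from the minimum at the reactant end of the path. The calculation gives a 68.8 kcal/mol barrier in electronic energy above the minimum at the reactant end of the path at ωB97M-V/def2-TZVP//B3LYP-D3(BJ)/def2-SVP in the gas phase. Across the step it gives a reaction energy of 36.9 kcal/mol in electronic energy between the minima at the two ends of the path at ωB97M-V/def2-TZVP//B3LYP-D3(BJ)/def2-SVP in the gas phase.

So we go down the list, item by item. On the height of the climb, the blind forecast of 62.0 kcal/mol for the barrier in electronic energy above the minimum at the reactant end of the path at ωB97M-V/def2-TZVP//B3LYP-D3(BJ)/def2-SVP in the gas phase came out 6.8 kcal/mol too low. On where the saddle point lies along the path, the blind forecast that the transition state would be late does not hold: this is a central transition state. On the bond that closes the small ring, the blind forecast of 1.65 Å for C6-O9 at the transition state came out 0.05 Å too short, which counts as a hit. On the bond that lets the formyl group go, the forecast of 1.85 Å for C3-O9 came out 0.26 Å too short.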